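`[N-:6]=[N+:7]=[O:5].CC(=O)O[C:2]1=[CH:9]CCCC1`

Two bonds have to be made, O5-C9 and N6-C2, and you can find both places in the reaction as drawn: `[N-:6]=[N+:7]=[O:5].CC(=O)O[C:2]1=[CH:9]CCCC1>>CC(=O)O[C@:2]12CCCC[C@H:9]1[O:5][N:7]=[N:6]2`. As drawn, from left to right, this step is a 1,3-dipolar cycloaddition of nitrous oxide to an alkene. What are the two molecules? One is nitrous oxide, `[N-:6]=[N+:7]=[O:5]`, an open chain of three atoms with N7 in the middle, N6 at one end and O5 at the other; N6 carries the formal negative charge and N7 the formal positive one. The other is `CC(=O)O[C:2]1=[CH:9]CCCC1`, a six-membered carbon ring with one double bond, C9-C2. What sits at the two reacting carbons? C2 carries the acetate group through its ester oxygen and has no hydrogen, while C9 carries one hydrogen, and each has a ring methylene as a neighbour. Which end of the chain goes where? O5 lands on the hydrogen-bearing carbon, N6 on the acetate-bearing carbon. C9-C2 drops to a single bond, and O5-N7 drops to a single bond. The product, `CC(=O)O[C@:2]12CCCC[C@H:9]1[O:5][N:7]=[N:6]2`, has a new five-membered ring of O5, N7, N6, C2 and C9, with no formal charge on any atom; C2 now bears N6 beside its acetate group, and C9 bears O5 beside its hydrogen. On geometries from B3LYP-D3(BJ)/def2-SVP throughout: electronic energies in the gas phase, with barriers from the separated molecules. 30.4 kcal/mol at B3LYP-D3(BJ)/def2-SVP, 34.4 kcal/mol at B3LYP-D3(BJ)/def2-TZVP: this step's barrier moves by +4.0 kcal/mol between the two. Among the 79 steps of its class computed alike the median move is +3.5 kcal/mol; between +3.0 kcal/mol and +4.1 kcal/mol lie eight of ten: this step lies inside that span. The barrier at B3LYP-D3(BJ)/def2-TZVP of a next step computed alike is estimated by its barrier at B3LYP-D3(BJ)/def2-SVP with the class's median added, give or take 0.6 kcal/mol: eight of ten or more of the counted steps lay inside. With nothing added this step's barriers at B3LYP-D3(BJ)/def2-SVP and at B3LYP-D3(BJ)/def2-TZVP lie 4.0 kcal/mol apart; adding the median gives 33.9 kcal/mol and leaves 0.5 kcal/mol: within the allowance. The 79 steps counted include this step.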